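Read as drawn, the groups at the reacting atoms of the two ketenes are these. In `CCC=[C:3]=[O:1]`, C3 is the central carbon of two cumulated double bonds: it is doubly bonded to O1 on one side and, on the other, to a carbon bearing one hydrogen and an ethyl group. In `CO[C:7](C)=[C:4]=O`, C7 is the terminal carbon of such an arrangement: it carries a methoxy group and a methyl group and is doubly bonded to C4, which is in turn doubly bonded to an unlabelled oxygen. The reaction as a whole is `CCC=[C:3]=[O:1].CO[C:7](C)=[C:4]=O>>CC/C=[C:3]1\[O:1][C:4](=O)[C@@:7]1(C)OC`. The step drawn here, read from left to right, is a [2+2] cycloaddition of two ketenes to a 4-alkylidene beta-lactone (the diketene type).

Two bonds form between the ketenes. C7-C3 forms as a new bond between the carbon bearing the methoxy and methyl groups and the central carbon of the ethyl-bearing ketene. C4-O1 forms as a new bond between the central carbon of the methoxy-bearing ketene and the oxygen of the ethyl-bearing ketene. C7-C4 drops to a single bond. C3-O1 drops to a single bond as well.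

The product `CC/C=[C:3]1\[O:1][C:4](=O)[C@@:7]1(C)OC` holds a four-membered ring. Going round that ring, one meets C3, O1, C4 and C7, and then returns to C3. O1 is the ring oxygen, with single bonds to C3 and C4. C4 keeps its double bond to the unlabelled oxygen, and it is the carbonyl carbon of the lactone. C3 keeps its double bond to the carbon bearing the hydrogen and the ethyl group, and that double bond stands outside the ring. C7 now has four single bonds, to C3, to C4, to the methyl group and to the oxygen of the methoxy group, and these four groups are all different. The methoxy and methyl groups therefore sit on a ring carbon flanked by C3 and the carbonyl carbon C4. Every atom of both reactants stays in the product, and no species in the reaction carries a formal charge.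

Counted from the complex of the two partners, the energies are electronic, at B3LYP-D3(BJ)/def2-SVP in the gas phase; how far a bond has come is measured by the share made of its change in Wiberg bond order from end to end of the path. This step's barrier is 17.0 kcal/mol and its reaction energy -34.8 kcal/mol. At the saddle point C7-C3 measures 1.90 Å (bond order 0.44) and C4-O1 measures 2.47 Å (bond order 0.11). At the saddle point the two forming bonds have come 28% of their way on the mean; its class, 251 steps computed alike, has a median of 33%, with eight of ten from 26% to 44%: this step lies inside that span. Of these steps the half with a reaction energy of -30.8 kcal/mol or under has its saddle points at a median of 28%, the other half at 39%: in this class the bonds have come less far at the saddle points of the more downhill steps; this step is of the more downhill half. From class to class: of the 87 classes computed alike, the third whose median reaction energies are the most downhill (-107.9 kcal/mol to -31.5 kcal/mol) has its classes' saddle points at a median of 27%, the middle third 39%, the third at the uphill end (-9.5 kcal/mol to +39.7 kcal/mol) 51%; this step's class, at -30.8 kcal/mol, is of the middle third; for related steps textbooks know this direction, the more downhill the earlier the saddle point, as the Hammond postulate. In 97 of every 100 steps of this step's class the bond that stands in C7-C3's place is further along at the saddle point than the one in C4-O1's, in 0 the other way round; in 3 the two are level or no call can be made; in this step C7-C3 is the further along. Eight of ten or more of the steps of this step's class keep within 11 points of its median; allow for as much on a next step of the class; less far the more downhill that next step is.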